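The bonds that have to change are read from `COB(OC)[C@@H:3]1[O:2][O:6][O:8][C@H:1]1C>>C/[CH:1]=[O+:8]\[O-:6].COB(OC)[CH:3]=[O:2]`: C1-C3 and O6-O2 break, while C1-O8 and O2-C3 gain double-bond character. The step drawn here, read from left to right, is a cycloreversion of a primary ozonide to a carbonyl oxide and a carbonyl compound. The reactant is a five-membered ring in which three oxygens, O2, O6 and O8, run in a chain between the carbons C3 and C1. C3 carries a hydrogen and a boron atom, and that boron bears two methoxy groups; C1 carries a hydrogen and a methyl group. Both ring carbons are stereocentres as drawn. The two cuts part the ring into a fragment of C1, O8 and O6 and a fragment of C3 and O2. The first of these is the carbonyl oxide, with a formal positive charge on O8 and a formal negative charge on the terminal O6. The second is the carbonyl compound, an aldehyde whose carbonyl carbon bears the boron atom. Counted from the reactant at its lowest located minimum: electronic energies, gas phase, geometries from B3LYP-D3(BJ)/def2-SVP throughout. From B3LYP/def2-SVP to B3LYP-D3(BJ)/def2-SVP this step's barrier goes from 17.3 kcal/mol to 16.5 kcal/mol: by -0.8 kcal/mol. The 31 steps of its class computed alike show -0.3 kcal/mol in the median for that change, eight of ten between -0.8 kcal/mol and +0.1 kcal/mol: this step lies at the lower edge of that span. In the median the class hardly moves, by -0.3 kcal/mol: what matters is the allowance; for a next step of this class computed alike, add the class's median to its barrier at B3LYP/def2-SVP and allow 0.5 kcal/mol either way for the barrier at B3LYP-D3(BJ)/def2-SVP: it held in eight of ten or more of these steps. For this step the sum of 17.3 kcal/mol and the median is 17.0 kcal/mol; the barrier at B3LYP-D3(BJ)/def2-SVP is 16.5 kcal/mol, 0.5 kcal/mol away, within the allowance; without the median the distance is 0.8 kcal/mol. The 31 steps counted include this step.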